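Student: If I see only the drawn structures of this ring closure, how high a barrier and what kind of transition state am I looking at?

Tutor: Let me start where a forecaster who saw nothing but the drawings started. The forecaster thought at once of a cycloaddition inside one molecule. The starting material is `C1CC1/[CH:5]=[CH:2]/COC/[CH:9]=[CH:4]/[CH:8]=[CH2:6]`. One end of the chain carries the four carbons C9, C4, C8 and C6, drawn as two double bonds with a single bond between them. The other end carries the double bond between C5 and C2, with a cyclopropyl group on C5. A methylene, an oxygen and a second methylene link C2 to C9. The product is `C1CC1[C@H:5]1[CH2:6][CH:8]=[CH:4][C@H:9]2COC[C@@H:2]21`. In it C6-C5 is a new bond and C9-C2 is a new bond. C6-C8, C4-C9 and C5-C2 each drop to a single bond, while C8-C4 rises to a double bond. The result is a six-membered carbon ring that shares one edge with a five-membered ring holding the oxygen.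

From there the forecaster reasoned about the two new bonds separately. It reasoned that the tether keeps C9 and C2 near each other, so that this contact should be the tighter one at the saddle point. The forecaster argued that C5 is the more remote carbon and carries the cyclopropyl group, so the contact from C6 to C5 was expected to stay wider. On the energy, the forecaster judged that neither reacting unit has a substituent that would pair the two electronically, so no help with the climb was expected from that side. It reasoned also that the chain would have to give up an extended arrangement to bring its ends together, which should add to the cost. On the place of the saddle point, the forecaster concluded from the distances it pictured that the bonds would be reorganised to a middling degree.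

Now to the calculation, which follows the path of trans shape. As to its course, the path runs in one stage, and the saddle point has a single imaginary frequency of 446i cm-1. The optimised structure there has C6-C5 at 2.36 Å at the transition state. On this contact, the forecast of 2.40 Å for C6-C5 was 0.04 Å too long, which counts as a hit. The bond beside the tether is found as C9-C2 at 2.15 Å. The forecast of 2.12 Å for C9-C2 was 0.03 Å too short, which counts as a hit. For scale, the finished ring has C6-C5 at 1.55 Å at the product end of the path and C9-C2 at 1.53 Å.

For the energies a convention has to be fixed: what follows is electronic energy at M06-2X/def2-TZVP on geometries from B3LYP-D3(BJ)/def2-SVP in the gas phase wherever nothing else is named, with each barrier counted from the reactant at its lowest located minimum. The whole reaction comes with a reaction energy of -32.2 kcal/mol in electronic energy between the separate, relaxed molecules of the two sides at M06-2X/def2-TZVP//B3LYP-D3(BJ)/def2-SVP in the gas phase. The climb to the saddle point is a barrier in electronic energy above the reactant at its lowest located minimum at M06-2X/def2-TZVP//B3LYP-D3(BJ)/def2-SVP in the gas phase that comes to 29.3 kcal/mol. Set against that value, the blind forecast of 27.5 kcal/mol for the barrier in electronic energy above the reactant at its lowest located minimum at M06-2X/def2-TZVP//B3LYP-D3(BJ)/def2-SVP in the gas phase was 1.8 kcal/mol too low, which counts as a hit.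

What remains is how far the bonding has moved at the top of the climb. One note on terms: bond orders are Wiberg bond orders in the IAO basis and charges are IAO charges, at B3LYP-D3(BJ)/def2-SVP. The two new contacts appear as C6-C5 with a bond order of 0.32 at the transition state and C9-C2 with a bond order of 0.37. Among the bonds of the old framework, the calculation finds C6-C8 with a bond order of 1.55, C4-C9 with a bond order of 1.46 and C5-C2 with a bond order of 1.48. The bond in the middle of the four-carbon unit shows up as C8-C4 with a bond order of 1.37. Counted as progress, the two forming bonds have made 35% of their change in bond order on average. Concerning the place of the saddle point along the path, the blind forecast that the transition state would be central does not hold: the transition state is early.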